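`C[N-:8][N+:3]#[C:2]c1ccc(F)cc1.N#C/[CH:7]=[CH:6]\C#N`

Study notes, for later use. Groups at the reacting atoms as drawn: C2 carries a phenyl ring with a fluorine para to the point of attachment, N8 carries a methyl group, and C6 and C7 each carry one cyano group and one hydrogen. The whole step as drawn is `C[N-:8][N+:3]#[C:2]c1ccc(F)cc1.N#C/[CH:7]=[CH:6]\C#N>>C[N:8]1[N:3]=[C:2](c2ccc(F)cc2)[C@@H:7](C#N)[C@H:6]1C#N`. The step drawn here, read from left to right, is a 1,3-dipolar cycloaddition of a nitrile imine to an alkene.

The left side has two separate molecules. In the nitrile imine, the heavy atoms of the reacting part are bonded in the sequence N8, N3, C2. Its formal negative charge is on N8, its formal positive charge is on N3, and C2-N3 is drawn as a triple bond. In the alkene, C7 and C6 are joined by a double bond, with the two cyano groups drawn cis across it.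

The right side has one neutral molecule, with no formal charges drawn. Its five-membered ring is made up of N8, N3, C2, C7 and C6. Two bonds form, C2-C7 and N8-C6, and they close this ring. C7-C6 drops to a single bond. C2-N3 is drawn as a double bond in the ring. N8 is now bonded to its methyl carbon, N3 and C6. C2 is bonded to the aryl ring, N3 and C7. C6 and C7 are stereocentres in the product, and the drawing fixes the configuration at both.

One set of geometries, optimised at B3LYP-D3(BJ)/def2-SVP, serves both levels; the energies are electronic, in the gas phase; reaction energies are differences between the separate, relaxed molecules of the two sides. The reaction energy of this step is -62.8 kcal/mol at M06-2X/def2-TZVP, -66.9 kcal/mol at ωB97M-V/def2-TZVP, a shift of -4.1 kcal/mol. Over 323 counted steps of this class, the median shift is -3.4 kcal/mol and eight of ten fall between -4.1 kcal/mol and -2.9 kcal/mol; this step is among those counted and lies at the lower end of that span. As to a further step of the class, take 3.4 kcal/mol off its reaction energy at M06-2X/def2-TZVP to estimate the one at ωB97M-V/def2-TZVP, usually to within 0.7 kcal/mol, as far as that span reaches from the median; it is the shift's spread that the margin measures: how near either level comes to the true value is another matter. Applied to this step, the rule turns -62.8 kcal/mol into -66.2 kcal/mol (less 3.4 kcal/mol); the calculation at ωB97M-V/def2-TZVP has -66.9 kcal/mol; the two values lie 0.7 kcal/mol apart, inside the margin.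

How often such an estimate holds was counted on some computed cases of the class; for further cases it may hold less often.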